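`C[C:7]#[N+:2][C-:1](c1c(F)c(F)c(F)c(F)c1F)[CH:8]=[C:3](C)[CH3:5]>>C/[CH:7]=[N:2]/[C:1](c1c(F)c(F)c(F)c(F)c1F)=[CH:8]\[C:3](C)=[CH2:5]`

`C[C:7]#[N+:2][C-:1](c1ccc(Cl)cc1)[CH:8]=[C:3](C)[CH3:5]>>C/[CH:7]=[N:2]/[C:1](c1ccc(Cl)cc1)=[CH:8]\[C:3](C)=[CH2:5]`

Each of the two reactions drawn here, read from left to right, is a [1,6] shift of hydrogen from a methyl group, cis to the dipole on the far carbon of the vinyl group, to the nitrile carbon of a C-vinyl nitrile ylide, giving a 2-azatriene.

The single change between the two structures is the aryl group on C1: the pentafluorophenyl member has a ring with five fluorines there, and the 4-chlorophenyl member has a ring with one chlorine, opposite the ring carbon attached to C1. Everything else is drawn alike. Each reactant is an open chain. A methyl group sits on C7, which is triple-bonded to N2. N2 carries the formal positive charge and C1 the formal negative charge. C1 also holds the vinyl unit, C8 and C3, joined by a double bond, and C3 carries two methyl groups. One of those methyl carbons is C5, and H5 is one of its hydrogens.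

In both members, H5-C7 forms and H5-C5 breaks, so H5 passes from C5 to C7. Along the chain, C5-C3 rises to a double bond, C3-C8 drops to a single bond and C8-C1 rises to a double bond. The triple bond at N2 is drawn as a double bond in the products.

C1 takes part in neither H5-C7 nor H5-C5. It lies two bonds from C7, through N2, and three bonds from C5, through C8 and C3. No bond of the ring forms or breaks.

Each product is a neutral open chain with its aryl group still on C1. It has three double bonds in a row: one between C7 and N2, then C8-C1, then C5-C3. C7 holds the former H5 and its methyl group, and C5 is a methylene end.

For either member a barrier is the height above the reactant at its lowest located minimum; the barriers are given in electronic energy, all of them at B3LYP-D3(BJ)/def2-SVP; each structure is the one optimised in the gas phase, with the solvent model added by a single-point calculation; gaps of 1.0 kcal/mol or less are left uncalled.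

In the gas phase, the pentafluorophenyl member has a barrier of 12.2 kcal/mol and the 4-chlorophenyl member one of 10.7 kcal/mol, a gap of 1.5 kcal/mol with the 4-chlorophenyl member as the lower.

In a conductor-like polarizable continuum model of acetonitrile the calculation gives 12.3 kcal/mol for the pentafluorophenyl member and 11.5 kcal/mol for the 4-chlorophenyl member; the gap, 0.8 kcal/mol, is too close to call.

Between the gas phase and the conductor-like model of acetonitrile the two barriers move by +0.1 kcal/mol (the pentafluorophenyl member) and +0.8 kcal/mol (the 4-chlorophenyl member); taken as the 4-chlorophenyl member's barrier less the pentafluorophenyl member's, the gap is -1.5 kcal/mol in the gas phase and -0.8 kcal/mol in the conductor-like model of acetonitrile, a move of 0.7 kcal/mol.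

For the 123 pairs counted in this class, which 113 reactions make up, by size, the median move is 1.1 kcal/mol for a barrier and 0.2 kcal/mol for a gap, and eight gaps of ten move by 0.6 kcal/mol or less; the order that is called in the gas phase, in 40 pairs, stands in the conductor-like model of acetonitrile in 33, is turned round in none and is too close to call in 7; the class's count takes in this pair too.

Should a further pair of this class come up, carry the gap over from the gas phase to the conductor-like model of acetonitrile unchanged and allow 0.6 kcal/mol, which covers eight cases of ten; against a gap's 0.2 kcal/mol, a barrier's own median move is 1.1 kcal/mol: twice as much or more; these numbers are on the change of medium alone, not on how true the continuum model is.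

This pair's gap moves by 0.7 kcal/mol, beyond the allowance of 0.6 kcal/mol; the order of the two is called in the gas phase and too close to call in the conductor-like model of acetonitrile.

How often such an estimate holds was counted on some computed cases of the class; for further cases it may hold less often.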